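Good morning, everyone. Here is today's reaction on the board: `Clc1cccc([C@H:8]2[CH:4]=[CH:6][O:1]2)c1>>Clc1cccc(/[CH:8]=[CH:4]/[CH:6]=[O:1])c1`. Take the left-hand side and ask what is attached to each atom that carries a label. The molecule holds a four-membered ring with one oxygen, one saturated carbon and two alkene carbons in it. C8 is the saturated carbon: it carries one hydrogen and the aryl group, and it is a stereocentre as drawn. O1 is bonded to C8 and to C6. C6 and C4 share the ring double bond, and C4 is bonded to C8, so the aryl group stands one atom away from that alkene. What is the aryl group, exactly? It is a phenyl ring with a chlorine meta to the ring carbon bonded to C8, and you will find it unchanged on the right-hand side.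

Now look at that right-hand side. What has become of the ring? It is gone, and you have an open chain. C6 is an aldehyde carbon with O1 as its carbonyl oxygen, C4 and C8 share a trans double bond, and C8 still carries the aryl group. Count the hydrogens: C8, C4 and C6 each carry one on both sides, so reactant and product are isomers. Which bonds have to change? O1-C8 breaks. O1-C6 rises to a double bond, C4-C8 rises to a double bond, and C6-C4 drops to a single bond. The stereocentre is gone too, as the product has none. One molecule goes in and one comes out. How high is the pass between them?

No structure was relaxed in a solvent: each number there rests on single points at the gas-phase geometries and is set against the gas phase; energies are electronic, at B3LYP-D3(BJ)/def2-SVP, the barrier counted from the minimum at the reactant end of the path; 0.5 kcal/mol or less counts as about the same. For this ring opening, the calculation finds a barrier of 17.1 kcal/mol in the gas phase. With the conductor-like model, acetonitrile lowers the barrier by 1.4 kcal/mol; toluene lowers it by 0.8 kcal/mol. With SMD, acetonitrile lowers the barrier by 1.0 kcal/mol; toluene lowers it by 0.5 kcal/mol: the second counts as about the same as in the gas phase. The conductor-like model and SMD lie within 0.5 kcal/mol of each other in the barrier, for each solvent. By charge is meant the IAO charge. The labelled atoms are the ring atoms O1, C4, C6 and C8 as drawn, and at them O1-C8 breaks, O1-C6 and C4-C8 each rise to a double bond, and C6-C4 drops to a single bond. Signs aside, the labelled atoms bear 0.17 e more charge at the transition state than at the reactant end of the path. Of every 100 steps computed alike whose labelled atoms bear over 0.10 e more charge, signs aside, at the transition state, acetonitrile in the conductor-like model lowers the barrier in 64, leaves it about the same in 21 and raises it in 15: this step is one of the 64 with the lower barrier; in SMD acetonitrile lowers this step's barrier.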